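`C/[C:9](CC#N)=[S+:6]\[O-:4].c1coc([C:3]#[CH:7])n1`

How much does the barrier of this step depend on the level of theory I choose?

Let us begin with the ring of five reacting atoms at the saddle point, C9, S6, O4, C3 and C7, and with the reaction as drawn: `C/[C:9](CC#N)=[S+:6]\[O-:4].c1coc([C:3]#[CH:7])n1>>C[C@:9]1(CC#N)[S:6][O:4][C:3](c2ncco2)=[CH:7]1`. The step drawn here, read from left to right, is a 1,3-dipolar cycloaddition of a sulfine (a thiocarbonyl oxide) to an alkyne. On the left, C9 carries a methyl group and a cyanomethyl group and is double-bonded to S6, and S6 carries O4, with a positive formal charge on sulfur and a negative one on oxygen. The partner has a terminal triple bond between C7 and C3, and C3 carries the oxazole ring. Two bonds form: C9-C7 and O4-C3. C9-S6 drops to a single bond, and C7-C3 goes from a triple to a double bond.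

The saddle point and the minima on both sides were optimised at B3LYP-D3(BJ)/def2-SVP. Every other level in this answer is a single point on those geometries. Three questions are open. How high is the barrier at the geometry's own level? What does each other level give? And how far does each of them stand from the geometry's own level?

Barriers are counted from the separated molecules; unless something else is named they are given in electronic energy, in the gas phase, at B3LYP-D3(BJ)/def2-SVP. The geometry's own level yields a barrier of 12.7 kcal/mol in electronic energy above the separated molecules at B3LYP-D3(BJ)/def2-SVP in the gas phase. The first single point brings a barrier of 12.4 kcal/mol in electronic energy above the separated molecules at PBE0-D3(BJ)/def2-SVP//B3LYP-D3(BJ)/def2-SVP in the gas phase. Its partner with the other basis set brings a barrier of 18.1 kcal/mol in electronic energy above the separated molecules at PBE0-D3(BJ)/def2-TZVP//B3LYP-D3(BJ)/def2-SVP in the gas phase. The next pair of levels opens with a barrier of 16.9 kcal/mol in electronic energy above the separated molecules at M06-2X/6-31G(d)//B3LYP-D3(BJ)/def2-SVP in the gas phase. Its partner with the other basis set brings a barrier of 18.7 kcal/mol in electronic energy above the separated molecules at M06-2X/6-311+G(d,p)//B3LYP-D3(BJ)/def2-SVP in the gas phase. A third family of levels closes the series with a barrier of 20.4 kcal/mol in electronic energy above the separated molecules at ωB97X-D/6-311+G(d,p)//B3LYP-D3(BJ)/def2-SVP in the gas phase.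

Now the product side, in the same order. The geometry's own level yields a reaction energy of -63.2 kcal/mol in electronic energy between the separate, relaxed molecules of the two sides at B3LYP-D3(BJ)/def2-SVP in the gas phase. The first single point brings a reaction energy of -70.5 kcal/mol in electronic energy between the separate, relaxed molecules of the two sides at PBE0-D3(BJ)/def2-SVP//B3LYP-D3(BJ)/def2-SVP in the gas phase, and the next one brings a reaction energy of -54.1 kcal/mol in electronic energy between the separate, relaxed molecules of the two sides at PBE0-D3(BJ)/def2-TZVP//B3LYP-D3(BJ)/def2-SVP in the gas phase. The second pair opens with a reaction energy of -68.2 kcal/mol in electronic energy between the separate, relaxed molecules of the two sides at M06-2X/6-31G(d)//B3LYP-D3(BJ)/def2-SVP in the gas phase and continues with a reaction energy of -62.4 kcal/mol in electronic energy between the separate, relaxed molecules of the two sides at M06-2X/6-311+G(d,p)//B3LYP-D3(BJ)/def2-SVP in the gas phase. The series closes with a reaction energy of -60.1 kcal/mol in electronic energy between the separate, relaxed molecules of the two sides at ωB97X-D/6-311+G(d,p)//B3LYP-D3(BJ)/def2-SVP in the gas phase.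

That leaves your question itself, level by level. Going from B3LYP-D3(BJ)/def2-SVP to PBE0-D3(BJ)/def2-SVP//B3LYP-D3(BJ)/def2-SVP, in electronic energy in the gas phase, moves the barrier, counted from the separated molecules, by 0.3 kcal/mol, which counts as about the same. Going from B3LYP-D3(BJ)/def2-SVP to PBE0-D3(BJ)/def2-TZVP//B3LYP-D3(BJ)/def2-SVP, in electronic energy in the gas phase, raises the barrier, counted from the separated molecules, by 5.4 kcal/mol. Going from B3LYP-D3(BJ)/def2-SVP to M06-2X/6-31G(d)//B3LYP-D3(BJ)/def2-SVP, in electronic energy in the gas phase, raises the barrier, counted from the separated molecules, by 4.1 kcal/mol. Going from B3LYP-D3(BJ)/def2-SVP to M06-2X/6-311+G(d,p)//B3LYP-D3(BJ)/def2-SVP, in electronic energy in the gas phase, raises the barrier, counted from the separated molecules, by 5.9 kcal/mol. Going from B3LYP-D3(BJ)/def2-SVP to ωB97X-D/6-311+G(d,p)//B3LYP-D3(BJ)/def2-SVP, in electronic energy in the gas phase, raises the barrier, counted from the separated molecules, by 7.6 kcal/mol. Outside that comparison, ωB97M-V/def2-TZVP, which benchmarks usually find more accurate, gives this step a barrier of 23.2 kcal/mol and a reaction energy of -52.9 kcal/mol on the same geometries.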